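The forecaster thought of dinitrogen at once, and the forecaster reasoned that it should be very costly to open. Let me lay out what I can read myself before I go on with that reasoning.

The reactants are `C/C=[N:1]\[H]` and `[N:5]#[N:8]`. The product is one molecule, `C/C=[N:1]/[N:5]=[N:8]\[H]`. N1 carries H1 in the imine. In the product N1 is bonded to N5, and the former H1 sits on N8. So N5-N1 forms, N8-H1 forms and N1-H1 breaks. The triple bond N5-N8 drops to a double bond. The reacting atoms N1, N5, N8 and H1 close a ring of four atoms at the transition state. I commit to that picture.

Now the forecast. The forecaster reasoned that one pi bond of dinitrogen would be traded for a weak single bond between two nitrogens. It reasoned that swapping one bond to hydrogen for another should give nothing back. The product was therefore expected to lie high above the reactants. The forecaster then thought about the other direction. It reasoned that loss of dinitrogen from the product through a four-centre hydrogen shift should carry a cost of its own. It thought that the in-plane lone pair on N1 could begin the bond to N5, which should soften that cost somewhat. The methyl group was expected to matter hardly at all. The forecaster reasoned that the barrier should be the sum of these two contributions.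

On the geometry, the forecaster argued that so costly a step should have a late transition state. It expected N5-N1 to be largely made there, only somewhat stretched beyond its product length. It expected H1 to sit closer to N8 than to N1.

The saddle point and the energies are the RGD1 data set's: electronic energies at B3LYP-D3/TZVP in the gas phase, each side as the set optimised it, each molecule on its own. The set assigned the saddle point to this reaction with a trained classifier and reports no path followed from it at a DFT level. Bond orders (Wiberg, IAO basis) and IAO charges are ours, at B3LYP-D3(BJ)/def2-SVP on the set's geometries.

I take the hydrogen's new bond to begin with. The optimised saddle point has N8-H1 at 1.14 Å at the transition state. The forecast of 1.25 Å for N8-H1 was 0.11 Å too long, which counts as a hit.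

Next the bond between the two partners. The same structure shows N5-N1 at 2.04 Å. On this distance, the forecast of 1.60 Å for N5-N1 was 0.44 Å too short.

The old bond to hydrogen completes the ring. I find N1-H1 at 1.69 Å.

Lengths are one measure. Bond orders are the other. The two forming bonds carry an N8-H1 bond order of 0.64 and an N5-N1 bond order of 0.56. The breaking bond keeps an N1-H1 bond order of 0.27. The dinitrogen unit shows an N5-N8 bond order of 2.38.

How far has each bond come? For the two forming bonds: N8-H1 has made 71% of its change in bond order, and N5-N1 has made 42% of its change in bond order. For the breaking one: N1-H1 has made 71% of its change in bond order. At the transition state, N8-H1 is further along than N5-N1. Over all of them, the three forming and breaking bonds have made 61% of their change in bond order on average at the transition state.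

That brings me to the look of the saddle point. The blind forecast that the transition state would be late holds: the saddle point is late.

Now the energies. The calculation gives a reaction energy that comes to 58.0 kcal/mol. For the way back there is a reverse barrier of 27.5 kcal/mol above the product. The forward climb comes out as an 85.4 kcal/mol barrier above the separate reactants. The blind forecast of 82.0 kcal/mol for the barrier was 3.4 kcal/mol too low.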